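I start with the drawing: `C=[C:6]1[C-:2]=[C:9](C)[NH2+:3]1>>C=[C:6]=[C:2]=[C:9](C)[NH2:3]`. The reactant is a ring of four atoms: C6, C2, C9 and N3. A methylene group hangs on C6 by a double bond. A methyl group sits on C9. N3 carries two hydrogens and the formal plus charge, and it is bonded to both C6 and C9. C2 carries no group at all. It holds the formal minus charge and a double bond to C9.

Now the change. In the product the ring is gone. The methylene carbon, C6, C2 and C9 stand in an open row, joined by double bonds, and C9 carries the methyl group and the amino group. So N3-C6 breaks. C2-C6 rises to a double bond. Both formal charges have disappeared.

I have two questions. How high is the barrier to this ring opening? And how much does that number differ from level to level? I fix the geometry next. The saddle point and the minima on both sides were optimised at B3LYP-D3(BJ)/def2-SVP. Every other level is a single point on those geometries. The level is B3LYP-D3(BJ)/def2-SVP in the gas phase and the energies are given in electronic energy, unless something else is named; a barrier is counted from the minimum at the reactant end of the path.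

The shifts come now, one name after another. I begin with the geometry's own basis set. Set against B3LYP-D3(BJ)/def2-SVP, B3LYP/def2-SVP//B3LYP-D3(BJ)/def2-SVP moves the barrier, counted from the minimum at the reactant end of the path, by 0.2 kcal/mol, which counts as about the same, both in electronic energy in the gas phase. Then I turn to the next name. Set against B3LYP-D3(BJ)/def2-SVP, M06-2X/def2-TZVP//B3LYP-D3(BJ)/def2-SVP raises the barrier, counted from the minimum at the reactant end of the path, by 2.9 kcal/mol, both in electronic energy in the gas phase. One name remains. Set against B3LYP-D3(BJ)/def2-SVP, ωB97M-V/def2-TZVP//B3LYP-D3(BJ)/def2-SVP raises the barrier, counted from the minimum at the reactant end of the path, by 2.4 kcal/mol, both in electronic energy in the gas phase.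

Now the barriers themselves, in the same order. For the ring opening I start from a barrier of 3.2 kcal/mol in electronic energy above the minimum at the reactant end of the path at B3LYP-D3(BJ)/def2-SVP in the gas phase. Beside it I write a barrier of 3.3 kcal/mol in electronic energy above the minimum at the reactant end of the path at B3LYP/def2-SVP//B3LYP-D3(BJ)/def2-SVP in the gas phase. Then comes a barrier of 6.1 kcal/mol in electronic energy above the minimum at the reactant end of the path at M06-2X/def2-TZVP//B3LYP-D3(BJ)/def2-SVP in the gas phase. I end this row with a barrier of 5.6 kcal/mol in electronic energy above the minimum at the reactant end of the path at ωB97M-V/def2-TZVP//B3LYP-D3(BJ)/def2-SVP in the gas phase.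

One question remains. What energy separates the ring from the open row? I start again from a -59.2 kcal/mol reaction energy in electronic energy between the minima at the two ends of the path at B3LYP-D3(BJ)/def2-SVP in the gas phase. Beside it I write a -59.9 kcal/mol reaction energy in electronic energy between the minima at the two ends of the path at B3LYP/def2-SVP//B3LYP-D3(BJ)/def2-SVP in the gas phase. Then comes a -55.0 kcal/mol reaction energy in electronic energy between the minima at the two ends of the path at M06-2X/def2-TZVP//B3LYP-D3(BJ)/def2-SVP in the gas phase. I end with a -51.3 kcal/mol reaction energy in electronic energy between the minima at the two ends of the path at ωB97M-V/def2-TZVP//B3LYP-D3(BJ)/def2-SVP in the gas phase.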